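`O=[C:7]1[CH2:2][CH:9]=[C:5](C2CC2)[C@@H:4](c2ccccc2)[O:3]1`

I start with what sits around the ring. C4 carries a phenyl group and is bonded to the ring oxygen O3. C5 stands next to it, carries a cyclopropyl group and is doubly bonded to C9. C2 is a plain methylene between C9 and C7. C7 is the carbonyl carbon, bonded to C2 and to O3.

Now the step as drawn: `O=[C:7]1[CH2:2][CH:9]=[C:5](C2CC2)[C@@H:4](c2ccccc2)[O:3]1>>O=[C:7]=[O:3].c1ccc(/[CH:4]=[C:5](/C2CC2)[CH:9]=[CH2:2])cc1`. The step drawn here, read from left to right, is a retro-hetero-Diels-Alder loss of carbon dioxide from a 3,6-dihydro-2-pyranone to a diene.

I read the changes off the drawing. C2-C7 breaks. C4-O3 breaks. C2-C9 rises to a double bond. C5-C4 rises to a double bond. O3-C7 rises to a double bond. C9-C5 drops to a single bond. What remains is a diene running through C2, C9, C5 and C4, with the phenyl group on C4 and the cyclopropyl group on C5.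

How high is the climb? The forecaster reasoned that the phenyl group on C4 would ease the cleavage of C4-O3. The cyclopropyl group on C5 should likewise donate into the forming diene. The forecaster reasoned that C2-C7 would get less assistance, with C2 a plain methylene next to the carbonyl. It expected both groups to lower the barrier relative to an unsubstituted ring.

And where does the energy end up? The forecaster reasoned that the products would gain a stable carbon dioxide molecule and a conjugated diene. It reasoned that they would give up one carbon-carbon and one carbon-oxygen sigma bond for two pi bonds. The forecaster concluded that this trade would release energy.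

Now I need numbers. Unless something else is named, an energy here is an electronic energy at ωB97M-V/def2-TZVP on geometries from B3LYP-D3(BJ)/def2-SVP in the gas phase, and a barrier is counted from the reactant at its lowest located minimum. The calculation gives a barrier in electronic energy above the reactant at its lowest located minimum at ωB97M-V/def2-TZVP//B3LYP-D3(BJ)/def2-SVP in the gas phase that comes to 48.2 kcal/mol. On the height of that climb, the blind forecast of 38.0 kcal/mol for the barrier in electronic energy above the reactant at its lowest located minimum at ωB97M-V/def2-TZVP//B3LYP-D3(BJ)/def2-SVP in the gas phase came out 10.2 kcal/mol too low.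

Next I keep the structures and change the method. With the saddle point and the minima on both sides kept as optimised at B3LYP-D3(BJ)/def2-SVP, the barrier in electronic energy above the reactant at its lowest located minimum in the gas phase comes to 40.0 kcal/mol at B3LYP-D3(BJ)/def2-SVP, 47.9 kcal/mol at M06-2X/6-311+G(d,p), 50.7 kcal/mol at M06-2X/6-31G(d), 49.4 kcal/mol at ωB97X-D/def2-SVP and 48.2 kcal/mol at ωB97M-V/def2-TZVP. I take each shift in turn. Set against B3LYP-D3(BJ)/def2-SVP, M06-2X/6-311+G(d,p)//B3LYP-D3(BJ)/def2-SVP raises the barrier, counted from the reactant at its lowest located minimum, by 7.9 kcal/mol, both in electronic energy in the gas phase. Next, set against B3LYP-D3(BJ)/def2-SVP, M06-2X/6-31G(d)//B3LYP-D3(BJ)/def2-SVP raises the barrier, counted from the reactant at its lowest located minimum, by 10.7 kcal/mol, both in electronic energy in the gas phase. And for the last method, set against B3LYP-D3(BJ)/def2-SVP, ωB97X-D/def2-SVP//B3LYP-D3(BJ)/def2-SVP raises the barrier, counted from the reactant at its lowest located minimum, by 9.4 kcal/mol, both in electronic energy in the gas phase.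

I go on to where the step leads. The path ends with a reaction energy of 3.4 kcal/mol in electronic energy between the minima at the two ends of the path at ωB97M-V/def2-TZVP//B3LYP-D3(BJ)/def2-SVP in the gas phase. I also find a reaction energy of 0.9 kcal/mol in electronic energy between the minima at the two ends of the path at B3LYP-D3(BJ)/def2-SVP in the gas phase. I then get a reaction energy of 3.8 kcal/mol in electronic energy between the separate, relaxed molecules of the two sides at ωB97M-V/def2-TZVP//B3LYP-D3(BJ)/def2-SVP in the gas phase. The blind forecast of -12.0 kcal/mol for the reaction energy in electronic energy between the separate, relaxed molecules of the two sides at ωB97M-V/def2-TZVP//B3LYP-D3(BJ)/def2-SVP in the gas phase came out 15.8 kcal/mol too low.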